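Two bonds form and two break in `[CH3:4][OH:8].C[C:6](C)=[N:5]c1ccc(C#N)cc1>>[CH2:4]=[O:8].C[CH:6](C)[NH:5]c1ccc(C#N)cc1`: H4-C6 and H8-N5 form, H4-C4 and O8-H8 break. Beside them, C4-O8 rises to a double bond and C6-N5 drops to a single bond.

As drawn, from left to right, this step is an uncatalysed transfer of two hydrogens from an alcohol to an imine.

Which atoms carry what? `[CH3:4][OH:8]` holds H4 on its carbon C4 and H8 on its oxygen O8. `C[C:6](C)=[N:5]c1ccc(C#N)cc1` has two methyl groups on C6 and an aryl ring with a cyano group on N5. H4 ends on C6 and the former H8 on N5, which leaves `C=O` and `CC(C)Nc1ccc(C#N)cc1`.

What is open now concerns energy. How high is the saddle point between these two ends? From which starting point is that height counted, and what happens to the number when the starting point moves? What do other levels make of the same geometries? And where does the step end?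

A height needs a convention: energies are given in electronic energy at ωB97M-V/def2-TZVP//B3LYP-D3(BJ)/def2-SVP in the gas phase, unless something else is named, and a barrier is counted from the separated molecules. For this saddle point the calculation gives a 31.4 kcal/mol barrier in electronic energy above the separated molecules at ωB97M-V/def2-TZVP//B3LYP-D3(BJ)/def2-SVP in the gas phase.

That settles one zero. The two partners can also meet before they react. Once they have met, the same saddle point carries a 38.5 kcal/mol barrier in electronic energy above the complex of the two partners at ωB97M-V/def2-TZVP//B3LYP-D3(BJ)/def2-SVP in the gas phase.

How far apart do the two zeros lie? Counted from the complex of the two partners the barrier in electronic energy at B3LYP-D3(BJ)/def2-SVP in the gas phase is 11.9 kcal/mol higher than counted from the separated molecules. Keep basis-set superposition in mind: with a double-zeta basis, partners that sit close use each other's basis functions, so the complex and the saddle point both come out a few kcal/mol too low relative to the separated molecules.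

Now the geometries stay as they are and the energy method changes. What does each method give for the same saddle point? On the geometries optimised at B3LYP-D3(BJ)/def2-SVP, the saddle point's and those of the minima on both sides, the barrier in electronic energy above the separated molecules in the gas phase comes to 19.7 kcal/mol at B3LYP-D3(BJ)/def2-SVP, 29.0 kcal/mol at B3LYP/6-31G(d), 31.2 kcal/mol at M06-2X/6-311+G(d,p), 29.9 kcal/mol at ωB97X-D/def2-TZVP and 31.4 kcal/mol at ωB97M-V/def2-TZVP.

Each of these can then be read against the method that made the geometries. Set against B3LYP-D3(BJ)/def2-SVP, B3LYP/6-31G(d)//B3LYP-D3(BJ)/def2-SVP raises the barrier, counted from the separated molecules, by 9.3 kcal/mol, both in electronic energy in the gas phase. Next, set against B3LYP-D3(BJ)/def2-SVP, M06-2X/6-311+G(d,p)//B3LYP-D3(BJ)/def2-SVP raises the barrier, counted from the separated molecules, by 11.5 kcal/mol, both in electronic energy in the gas phase. Finally, set against B3LYP-D3(BJ)/def2-SVP, ωB97X-D/def2-TZVP//B3LYP-D3(BJ)/def2-SVP raises the barrier, counted from the separated molecules, by 10.2 kcal/mol, both in electronic energy in the gas phase.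

Where does the step lead, once the two hydrogens have moved? The path shows a -0.6 kcal/mol reaction energy in electronic energy between the minima at the two ends of the path at B3LYP-D3(BJ)/def2-SVP in the gas phase. The step has a 0.1 kcal/mol reaction energy in electronic energy between the minima at the two ends of the path at ωB97M-V/def2-TZVP//B3LYP-D3(BJ)/def2-SVP in the gas phase.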